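The question is what barrier the step `CO[B:5](OC)[CH2:4]/[CH:2]=[CH:8]/Cl.FC(F)C[CH:9]=[O:7]>>CO[B:5](OC)[O:7][C@H:9](CC(F)F)[C@H:8](Cl)[CH:2]=[CH2:4]` has and what the top of that barrier looks like. The forecaster saw the structures, the list of changing bonds, the level and the medium, and no number of the calculation. As drawn, from left to right, this step is an allylboration of an aldehyde. Partner A is `CO[B:5]([CH2:4]/[CH:2]=[CH:8]/Cl)OC`, which bears C2, C4, B5 and C8, and partner B is `[O:7]=[CH:9]CC(F)F`, which bears O7 and C9.

The drawing supplies the rest of the starting material. C8 carries the chlorine, B5 the two methoxy groups and C9 the difluoroethyl side chain. The reacting atoms C4, B5, O7, C9, C8 and C2 form a ring of six atoms, and its shape is a boat. C8-C9 and B5-O7 form and C4-B5 breaks. C2-C4 rises to a double bond, while C8-C2 and O7-C9 each drop to a single bond.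

The forecaster pictured one cyclic motion of all six atoms. It reasoned that the oxygen lone pairs of the methoxy groups would feed the empty orbital on boron and would leave a milder Lewis acid. The carbonyl oxygen should then coordinate to boron less eagerly. The chlorine on C8 was expected to slow the carbon-carbon bond formation somewhat. The difluoroethyl group should make C9 a bit more electrophilic and should partly compensate. The forecaster judged that these effects and the entropy cost of bringing two molecules together would fix the free-energy barrier. For the geometry, the forecaster assumed an asynchronous ring. It expected the boron-oxygen contact to be well developed, a little beyond a finished bond, and it expected the carbon-carbon bond to be only partly formed. The forecaster concluded that one bond largely made, another partly made and C4-B5 still mostly intact would add up to a central transition state.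

Energies are given in free energy (low modes after Grimme, 1 atm) at ωB97M-V/def2-TZVP//B3LYP-D3(BJ)/def2-SVP in the gas phase, unless something else is named, and a barrier is counted from the separated molecules. Taken as electronic energy, the climb comes to a 2.9 kcal/mol barrier in electronic energy above the separated molecules at B3LYP-D3(BJ)/def2-SVP in the gas phase. In free energy the step needs a 28.8 kcal/mol barrier in free energy (low modes after Grimme, 1 atm) above the separated molecules at ωB97M-V/def2-TZVP//B3LYP-D3(BJ)/def2-SVP in the gas phase. The blind forecast of 27.0 kcal/mol for the barrier in free energy (low modes after Grimme, 1 atm) above the separated molecules at ωB97M-V/def2-TZVP//B3LYP-D3(BJ)/def2-SVP in the gas phase lies 1.8 kcal/mol under the calculated value and counts as a hit. Over the whole step the balance comes to a reaction energy of -28.5 kcal/mol in free energy (low modes after Grimme, 1 atm) between the separate, relaxed molecules of the two sides at ωB97M-V/def2-TZVP//B3LYP-D3(BJ)/def2-SVP in the gas phase.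

What does the climb consist of? The electronic distortion energy of partner A at B3LYP-D3(BJ)/def2-SVP in the gas phase, 54.3 kcal/mol, is larger than that of partner B, 10.6 kcal/mol. Against that cost stands an electronic interaction energy of -62.1 kcal/mol between the two distorted partners at the transition state at B3LYP-D3(BJ)/def2-SVP in the gas phase. Turning to the frontier orbitals, the gap from the HOMO of partner A to the LUMO of partner B at B3LYP-D3(BJ)/def2-SVP, 5.2 eV, is smaller than the gap from the HOMO of partner B to the LUMO of partner A at B3LYP-D3(BJ)/def2-SVP, 7.9 eV. Charges are IAO charges and bond orders are Wiberg bond orders in the IAO basis, at B3LYP-D3(BJ)/def2-SVP. As for the flow of charge between the molecules, partner B has given up 0.05 e of charge at the transition state, and partner A has taken up 0.05 e of charge at the transition state.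

Now the lengths, starting with the new carbon-carbon contact. The optimised structure has C8-C9 measuring 2.31 Å at the transition state. The forecast of 2.22 Å for C8-C9 is 0.09 Å shorter than the calculated value and counts as a hit. The contact between boron and oxygen comes in with B5-O7 measuring 1.50 Å. The forecast of 1.65 Å for B5-O7 is 0.15 Å longer than the calculated value and counts as a hit. The breaking bond goes from C4-B5 measuring 1.59 Å at the reactant end of the path to C4-B5 measuring 1.84 Å at the transition state.

How far have the bonds come? In bond orders, the bond order of C8-C9 at the transition state, 0.31, is smaller than that of B5-O7, 0.75. C8-C9 stands at 31% of its change in bond order at the transition state, B5-O7 stands at 69% of its change in bond order, and C4-B5 stands at 40% of its change in bond order. On average the three forming and breaking bonds stand at 47% of their change in bond order, and the step has a synchronicity of 0.76 at the transition state. At the transition state, C8-C9 is less advanced than B5-O7, and at the transition state, B5-O7 is further along than C4-B5. The blind forecast that the transition state would be central holds: this is a central transition state.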